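We start with what sits on the atoms that react, as drawn: `CO[Si](OC)(OC)[C:6]([S:7][CH2:2][CH:8]=[CH2:9])=[CH2:5]>>CO[Si](OC)(OC)[C:6](=[S:7])[CH2:5][CH2:9][CH:8]=[CH2:2]`. C6 carries the trimethoxysilyl group and S7, and its double bond runs to the methylene end C5. S7 carries the allyl group through C2, with C8 next to C2 and a double bond from C8 to the methylene end C9.

The step drawn here, read from left to right, is a Claisen-type [3,3]-sigmatropic rearrangement of an allyl vinyl or allyl aryl ether, sulfide or amine.

Comparing the two sides, we see C5-C9 form and S7-C2 break. C6-S7 rises to a double bond and C2-C8 gains double-bond character. C5-C6 drops to a single bond, and so does C8-C9. The six atoms C5, C6, S7, C2, C8 and C9 make up the ring of the transition state, a boat.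

The forecaster reasoned that S7-C2 would be long and comparatively weak. It thought sulfur would hold a partial negative charge well, so it expected the breaking of S7-C2 to run ahead of the forming of C5-C9. The forecaster thought the trimethoxysilyl group would reinforce that ordering. The forecaster reasoned that a weak broken bond and a modestly stabilized product should put the transition state near the middle of the path. The forecaster assumed that both bond events would take place around one saddle with no intermediate. It concluded that the path would be a single concerted stage. The forecaster reasoned that the boat would cost some repulsion between the two fragments. It thought that cost would come on top of an intrinsic barrier cheaper than that of the oxygen analogue.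

Now we walk the path from the reactant end. The level is B3LYP-D3(BJ)/def2-SVP in the gas phase, the energies are given in electronic energy and a barrier is counted from the minimum at the reactant end of the path, unless something else is named. By bond order is meant the Wiberg bond order in the IAO basis, by charge the IAO charge.

We put C5-C9 and S7-C2 on the board. Once 2% of the stretch of the path in which the bonds change lies behind, the electronic energy at B3LYP-D3(BJ)/def2-SVP in the gas phase has come to 6.1 kcal/mol above the minimum at the reactant end of the path; C5-C9 measures 2.79 Å (bond order 0.03), S7-C2 measures 1.95 Å (0.88).

Where does the transition state lie? The transition state is reached at 52% of the stretch of the path in which the bonds change.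

We look again at C5-C9 and S7-C2. Once 52% of the stretch of the path in which the bonds change lies behind, the electronic energy at B3LYP-D3(BJ)/def2-SVP in the gas phase has come to 20.8 kcal/mol above the minimum at the reactant end of the path; C5-C9 measures 2.18 Å (bond order 0.41), S7-C2 measures 2.46 Å (0.38).

The path goes on beyond the point at 52% of that stretch: the energy there is still 26.0 kcal/mol above the minimum at the product end of the path. The step comes to a -5.2 kcal/mol reaction energy at B3LYP-D3(BJ)/def2-SVP in the gas phase, in electronic energy, between the minima at the two ends of the path.

How far have the two changing bonds come at the transition state? The blind forecast that the transition state would be central holds: at the transition state the two forming and breaking bonds stand, on average, at 51% of their change in bond order; under 40% counts as early and over 60% as late, so it is central; the per cent of the stretch measures something else, the place on the way.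

Do C5-C9 and S7-C2 change together or one after the other? The blind forecast that S7-C2 would change before C5-C9 along the path has the numbers leaning its way: the bond orders put S7-C2 ahead at the transition state, though its lead is not wide enough on every measure for a firm call.

On the number of stages, the forecast that the path would run in one stage holds: the path runs in one stage.

How high is the climb? The calculation finds a 29.5 kcal/mol barrier at ωB97M-V/def2-TZVP//B3LYP-D3(BJ)/def2-SVP in the gas phase, in electronic energy, above the minimum at the reactant end of the path. On the path itself we have a 20.8 kcal/mol barrier at B3LYP-D3(BJ)/def2-SVP in the gas phase, in electronic energy, above the minimum at the reactant end of the path. The blind forecast of 27.0 kcal/mol for the barrier in electronic energy above the minimum at the reactant end of the path at B3LYP-D3(BJ)/def2-SVP in the gas phase came out 6.2 kcal/mol too high.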